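Notes to self. Bonds to make and break in `CO[C:4]1=[C:7](OC(C)=O)[C@@H:8]2CC[C@H:1]1[C:5]2=[O:9]>>CO[C:4]1=[CH:1]CC[CH:8]=[C:7]1OC(C)=O.[C-:5]#[O+:9]`: C8-C5 and C1-C5 break, and nothing forms. Three changes of order go with that in the ring: C8-C7 rises to a double bond, C4-C1 rises to a double bond, and C7-C4 drops to a single bond. C5-O9 is drawn double in the ketone and triple in the departing fragment.

Now walk the skeleton of `CO[C:4]1=[C:7](OC(C)=O)[C@@H:8]2CC[C@H:1]1[C:5]2=[O:9]`. C4 carries the methoxy group and C7 carries the acetoxy group, and these two carbons share the ring's double bond as drawn. C7 is joined to C8, and C4 is joined to C1. C8 and C1 are the two bridgehead carbons, each with one hydrogen. Three bridges run between them: C4 with C7, a chain of two methylene carbons, and the single carbonyl carbon C5, which holds O9. So the reactant is a bicyclic ketone: a six-membered ring of C1, C4, C7, C8 and the two methylene carbons, spanned by C5.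

Cut C8-C5 and C1-C5 and the bridge comes away whole. Both bonds run to the same carbon, so C5 departs with O9 as carbon monoxide, `[C-:5]#[O+:9]`, with a formal minus on C5 and a formal plus on O9. What stays behind is `CO[C:4]1=[CH:1]CC[CH:8]=[C:7]1OC(C)=O`, the same six-membered ring, now a conjugated diene. The methoxy group is still on C4 and the acetoxy group still on C7. C1 and C8 each keep their hydrogen, and the two methylene carbons take part in no bond that changes. So this is one step with one saddle point, and what I want to know is how high that saddle point lies.

Each number in a solvent rests on single points at the gas-phase geometries, in electronic energy at B3LYP-D3(BJ)/def2-SVP, and is set against the gas phase; the barrier is counted from the minimum at the reactant end of the path; up to 0.5 kcal/mol counts as about the same. The calculation gives the extrusion of C5 and O9 a barrier of 34.0 kcal/mol in the gas phase. Acetonitrile raises the barrier by 1.1 kcal/mol in the conductor-like model and raises it by 2.3 kcal/mol in SMD. Toluene raises the barrier by 0.6 kcal/mol in the conductor-like model and raises it by 1.7 kcal/mol in SMD. Between the two solvents in the conductor-like model the barrier differs by 0.5 kcal/mol, which counts as about the same. By charge is meant the IAO charge. The labelled atoms are the ring carbons C1, C4, C7 and C8, the carbonyl carbon C5 and its oxygen O9: at them C8-C5 and C1-C5 break, C8-C7 and C4-C1 rise to double bonds, C7-C4 drops to a single bond, and C5-O9 ends up drawn triple. At the transition state the labelled atoms bear 0.33 e less charge, signs aside, than at the reactant end of the path. Take 100 steps computed alike whose labelled atoms bear over 0.10 e less charge, signs aside, at the transition state: acetonitrile in the conductor-like model lowers the barrier in 31 of them, leaves it about the same in 35 and raises it in 34; this step is among the 34 with the higher barrier; in SMD acetonitrile raises this step's barrier.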